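Start with what is drawn. The azide `N#CC[N:5]=[N+:4]=[N-:8]` carries a methylene group on N5, and that methylene bears a cyano group, one saturated carbon away from the reacting nitrogens. N4 is the middle nitrogen with the formal positive charge, N8 the outer one with the negative charge. The partner, `[CH:3]#[CH:1]`, has only hydrogen on C3 and C1. To reach `N#CC[n:5]1[cH:3][cH:1][n:8][n:4]1`, N5-C3 forms and N8-C1 forms, so the reacting atoms close a ring of five.

How high should the climb be? The forecaster reasoned that the cyano group would touch the azide only weakly through its saturated carbon. It thought that the plain alkyne would offer no polarization to exploit, so it expected an ordinary thermal barrier for azide and alkyne, placed somewhat upward. For the reaction energy the forecaster argued that two pi bonds would be traded for two sigma bonds. It expected the new ring to add further driving force, and it expected what it mistook for the complete use of the triple bond to add still further; in fact the alkyne gives up only one pi bond, and the other remains in the aromatic ring.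

One convention comes before any number: unless something else is named, an energy here is an electronic energy at ωB97M-V/def2-TZVP on geometries from B3LYP-D3(BJ)/def2-SVP in the gas phase, and a barrier is counted from the separated molecules. The calculation gives a barrier of 18.6 kcal/mol in electronic energy above the separated molecules at ωB97M-V/def2-TZVP//B3LYP-D3(BJ)/def2-SVP in the gas phase. On the height of the climb, the blind forecast of 21.0 kcal/mol for the barrier in electronic energy above the separated molecules at ωB97M-V/def2-TZVP//B3LYP-D3(BJ)/def2-SVP in the gas phase came out 2.4 kcal/mol too high. On the energy released, the blind forecast of -66.0 kcal/mol for the reaction energy in electronic energy between the separate, relaxed molecules of the two sides at ωB97M-V/def2-TZVP//B3LYP-D3(BJ)/def2-SVP in the gas phase came out 8.7 kcal/mol too high.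

That barrier is one of several correct numbers for the same saddle point. Zero-point energy is the vibrational energy that a molecule keeps even in its lowest state. By the calculation, going from electronic energy to electronic energy with zero-point energy moves the barrier by 1.0 kcal/mol, which counts as about the same. With the thermal terms, going from electronic energy to enthalpy moves the barrier by 0.1 kcal/mol, which counts as about the same. The next kind is the harmonic free energy, where going from electronic energy to free energy (harmonic, 1 atm) raises the barrier by 10.5 kcal/mol. With the softest vibrations handled after Grimme, the calculation gives a barrier of 29.5 kcal/mol in free energy (low modes after Grimme, 1 atm) above the separated molecules at ωB97M-V/def2-TZVP//B3LYP-D3(BJ)/def2-SVP in the gas phase. With the standard state changed as well, the calculation gives a barrier of 27.6 kcal/mol in free energy (low modes after Grimme, 1 M) above the separated molecules at ωB97M-V/def2-TZVP//B3LYP-D3(BJ)/def2-SVP in the gas phase.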